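Same start, two ways out. Both paths leave from one structure, `C[C@@H:2]1[C:4](Cl)=[CH:5][CH2:3][S:7]1(=O)=O`, and what differs between them is the alkene that comes out.

Reading the ring: S7 carries two oxygens and is bonded to C2 and C3, C2 carries the methyl group and is bonded to C4, C4 carries the chlorine and is double-bonded to C5, and C5 is bonded to C3. That makes a five-membered ring.

Both paths do the same bond work. C2-S7 breaks, C3-S7 breaks, and sulfur dioxide, `O=S=O`, leaves. C2-C4 rises to a double bond, C5-C3 rises to a double bond, and C4-C5 drops to a single bond.

The list of bonds is one list for both paths, and the names are what tell them apart. The E-alkene path gives `C=C/C(Cl)=C\C`, written out in full as `C[C@@H:2]1[C:4](Cl)=[CH:5][CH2:3][S:7]1(=O)=O>>C/[CH:2]=[C:4](/Cl)[CH:5]=[CH2:3].O=[S:7]=O`. The Z-alkene path gives `C=C/C(Cl)=C/C`, written out in full as `C[C@@H:2]1[C:4](Cl)=[CH:5][CH2:3][S:7]1(=O)=O>>C/[CH:2]=[C:4](\Cl)[CH:5]=[CH2:3].O=[S:7]=O`. The two dienes differ in the arrangement of groups around C2-C4.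

Things to settle for later me. How high is each barrier? Which path has the lower one, and by how much? Where along its path does each transition state stand? What, inside the two transition states, sets them apart? And how do the two product sides compare in energy?

A word on the energies: barriers are counted from the reactant at its lowest located minimum; unless something else is named they are given in electronic energy, in the gas phase, at ωB97M-V/def2-TZVP//B3LYP-D3(BJ)/def2-SVP. Both ring openings pass through a transition state, and for those two saddle points, going from the Z-alkene path to the E-alkene path raises the barrier in electronic energy above the reactant at its lowest located minimum at ωB97M-V/def2-TZVP//B3LYP-D3(BJ)/def2-SVP in the gas phase by 5.6 kcal/mol, from 32.7 kcal/mol to 38.3 kcal/mol. On the question of the two paths, the Z-alkene path is favoured over the E-alkene path, of the paths computed.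

Now to look inside the saddle points, with one convention to fix: the charges are IAO charges and the bond orders are of Wiberg's kind, in the IAO basis, at B3LYP-D3(BJ)/def2-SVP. As for position along the path, the transition state is central in both paths.

Next the two carbon-sulfur bonds, C2-S7 and C3-S7, and the two carbons at their ends. How far has each bond come on each path, and what charge do C2 and C3 carry? The two paths are about the same in the share of its change in bond order that C2-S7 has made, the share of its change in bond order that C3-S7 has made, the charge on C2 and the charge on C3, all at the transition state.

What about S7, the atom that leaves with its two oxygens? The calculation has 1.52 e on S7 at the Z-alkene transition state, beside 1.50 e on S7 at the E-alkene transition state.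

Then the product side of the step, with the diene and sulfur dioxide apart from each other. The reaction energy in electronic energy between the separate, relaxed molecules of the two sides at ωB97M-V/def2-TZVP//B3LYP-D3(BJ)/def2-SVP in the gas phase on the Z-alkene path, 15.4 kcal/mol, is lower than that on the E-alkene path, 17.2 kcal/mol.

A last pair of barriers, from the level used for the structures, to set beside the gap: the barrier in electronic energy above the reactant at its lowest located minimum at B3LYP-D3(BJ)/def2-SVP in the gas phase on the Z-alkene path, 19.2 kcal/mol, is lower than that on the E-alkene path, 23.5 kcal/mol.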